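Which bonds change in the step `C[C:9]1=[CH:8][C:6](=O)[C@H:3]1Cc1ccccc1>>C/[C:9]([CH:8]=[C:6]=O)=[CH:3]/Cc1ccccc1`, and what does the calculation give for it? The one bond that has to break is C6-C3, while C6-C8 rises to a double bond, C9-C3 rises to a double bond, and C8-C9 drops to a single bond. As drawn, from left to right, this step is an electrocyclic ring opening of a cyclobutenone to a vinylketene. On the reactant side, the four-membered ring consists of C3, C6, C8 and C9. C6 is the ketone carbon, doubly bonded to its oxygen. C8 carries one hydrogen, and C9 carries a methyl group. C3 lies between C6 and C9 in the ring and carries one hydrogen and a benzyl group, which is a methylene joined to a phenyl ring; C3 is also the stereocentre of the drawing. On the product side, the four-membered ring is gone and the same atoms form an open chain running from the oxygen through C6, C8 and C9 to C3. C6 is the central carbon of the ketene, with a double bond on each side, one to oxygen and one to C8. C3 is the end of the new alkene, its stereocentre is gone, and the alkene is drawn with a defined geometry.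

The two levels differ in how the energy is computed, not in the structures: the geometries are those of B3LYP-D3(BJ)/def2-SVP; each reaction energy is taken between the reactant and the product, each at its lowest located minimum; the energies are electronic, in the gas phase. For this step the calculation gives a reaction energy of -0.2 kcal/mol at B3LYP-D3(BJ)/def2-SVP and of 1.5 kcal/mol at ωB97M-V/def2-TZVP: the reaction energy shifts by +1.7 kcal/mol; the two levels give the reaction energy opposite signs. Over 919 counted steps of this class, the median shift is +2.6 kcal/mol, with eight of ten between +1.2 kcal/mol and +4.1 kcal/mol; among those counted, this step lies inside that span. On a further step of the class, add 2.6 kcal/mol to the value at B3LYP-D3(BJ)/def2-SVP, and the result estimates that step's reaction energy at ωB97M-V/def2-TZVP, give or take 1.5 kcal/mol, as far as that span reaches from the median; that margin is on the change of level alone. For this step the rule yields -0.2 kcal/mol plus 2.6 kcal/mol, that is 2.4 kcal/mol; the value computed at ωB97M-V/def2-TZVP is 1.5 kcal/mol, 0.9 kcal/mol away, inside the margin.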